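Start at the reactant end of the path, with the two molecules as drawn. One is `CC(C)(C)/[N:7]=[N+:5](/C)[O-:2]`. In it N7 carries a tert-butyl group and is doubly bonded to N5, while N5 carries a methyl group and O2. The formal positive charge stands on N5 and the formal negative charge on O2. The other molecule is `FC(F)(F)[C:9]#[CH:6]`, in which a triple bond joins C9, the carbon with the trifluoromethyl group, to C6, the carbon with the hydrogen.

Which bonds have to change on the way to the product? The product is `CC(C)(C)[N:7]1[N:5](C)[O:2][CH:6]=[C:9]1C(F)(F)F`, a ring of five atoms, with N7, N5, O2, C6 and C9 in that order around it. Two bonds form: N7-C9 and O2-C6. N7-N5 drops to a single bond, and C9-C6, drawn triple in the reactant, is drawn double in the ring. The tert-butyl group stays on N7, the methyl group on N5 and the trifluoromethyl group on C9. The product as drawn carries no formal charges.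

The drawings leave three questions open. Where on the path does the transition state lie? How high is it? Do the two new bonds change together or one after the other?

To follow the path, the energies and the bonds each need a common measure. For the energies, barriers are counted from the complex of the two partners; unless something else is named they are given in electronic energy, in the gas phase, at B3LYP-D3(BJ)/def2-SVP. For the bonds, bond orders are Wiberg bond orders in the IAO basis and charges are IAO charges.

What is there to look at near the start of the stretch? The atoms to watch are the pairs that end up bonded, N7 with C9 and O2 with C6, each pair with its distance and its bond order. At 3% of the stretch of the path in which the bonds change the electronic energy at B3LYP-D3(BJ)/def2-SVP in the gas phase is 13.6 kcal/mol above the complex of the two partners, with N7-C9 at 2.63 Å (bond order 0.05), O2-C6 at 2.41 Å (0.08).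

The next place to look at is the top of the profile, with the same two pairs of atoms in view. Where does it lie? The transition state comes at 46% of the stretch of the path in which the bonds change. At this saddle point at 46% of the stretch of the path in which the bonds change the electronic energy at B3LYP-D3(BJ)/def2-SVP in the gas phase is 26.3 kcal/mol above the complex of the two partners, with N7-C9 at 2.20 Å (bond order 0.33), O2-C6 at 1.92 Å (0.44).

How far have the changes come by then? Judged by how far the bond changes have come, the transition state is early.

How high is the saddle point? The climb to it comes out as a barrier of 26.3 kcal/mol in electronic energy above the complex of the two partners at B3LYP-D3(BJ)/def2-SVP in the gas phase. Beside it stands a barrier of 29.7 kcal/mol in electronic energy above the complex of the two partners at ωB97M-V/def2-TZVP//B3LYP-D3(BJ)/def2-SVP in the gas phase.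

That leaves the question of sequence, and the place to look is the midpoint of each new bond's change along the path. N7-C9 reaches half of its change at 59% of the stretch of the path in which the bonds change, and O2-C6 reaches half of its change at 54% of that stretch. For the path as a whole, along the path the bonds change in one stage.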